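The bonds to be made and broken are named by the labels in this reaction: `O=[C:2]=[CH:4]Cl.O=[C:5]=[CH:7]Br>>O=[C:2]1[C@@H:4](Cl)[C:5](=O)[C@H:7]1Br`. As drawn, from left to right, this step is a [2+2] cycloaddition of two ketenes to a cyclobutane-1,3-dione. Two bonds form, C4-C5 and C2-C7, and no bond breaks outright; C4-C2 drops to a single bond, and C7-C5 drops to a single bond. Each new bond joins the carbonyl carbon of one molecule to the substituted end of the other. The left side holds chloroketene and bromoketene. In chloroketene, C2 is the carbonyl carbon and C4 carries a hydrogen and the chlorine; in bromoketene, C5 is the carbonyl carbon and C7 carries a hydrogen and the bromine. The product has a new four-membered carbon ring that runs C2, C4, C5, C7. C2 and C5 are now ketone carbons opposite each other, while C4 and C7 are drawn as stereocentres. On geometries from B3LYP-D3(BJ)/def2-SVP throughout: electronic energies in the gas phase, with barriers from the separated molecules. This step's barrier reads 18.8 kcal/mol at B3LYP/def2-SVP and 12.1 kcal/mol at B3LYP-D3(BJ)/def2-SVP, a move by -6.7 kcal/mol. The 51 steps of its class computed alike show -6.7 kcal/mol in the median for that change, eight of ten between -7.9 kcal/mol and -5.1 kcal/mol: this step lies inside that span. The class's median added to the barrier at B3LYP/def2-SVP estimates the barrier at B3LYP-D3(BJ)/def2-SVP for a next step computed alike, 1.6 kcal/mol being the allowance: in eight of ten cases or more a counted step stayed within the allowance. Taken as it is, this step's barrier at B3LYP/def2-SVP misses the one at B3LYP-D3(BJ)/def2-SVP by 6.7 kcal/mol; the sum comes to 12.1 kcal/mol with the median, 0.0 kcal/mol away: within the allowance. This step does not belong to the 51 steps counted.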